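On seeing `C(c1c(c[nH]c1)-c1cc(NC(=O)C=C)ccc1)[N:4](CCN)C.C[CH2:3][Br:2]>>C=CC(=O)Nc1cccc(-c2c[nH]cc2C[N@@+:4](C)(CCN)[CH2:3]C)c1.[Br-:2]`, the forecaster reasoned that charge would be created from neutral partners and that this should raise the barrier. In the substrate, N4 is a tertiary amine nitrogen that bears a methyl group, an aminoethyl chain and a methylene group on a pyrrole ring. The aminoethyl chain ends in a primary amino group. The pyrrole ring also carries a benzene ring, and that ring bears an amide group through its nitrogen. In the bromoethane, C3 carries a methyl group and Br2. N4-C3 forms and C3-Br2 breaks, so N4 becomes a positively charged nitrogen with four carbon substituents and Br2 appears as bromide. The step is a halide displacement at carbon by a tertiary amine.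

The forecaster expected the three groups on N4 to raise the barrier somewhat. The methyl group on C3 was thought to add a further cost. The forecaster thought that the amine would be a good electron donor and that its large substituents should help to carry the positive charge. The main relief was expected from inside the molecule. The forecaster reasoned that the hydrogens of the primary amino group could reach the departing bromide and that this contact should lower the barrier. The pyrrole and amide hydrogens might also help. The forecaster pictured a late transition state, with the carbon-bromine bond strongly stretched and much ionic character developed. The forecaster concluded with one figure for the barrier and one length for each of the two changing bonds.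

A neural network potential named OrbMol v2 gave both geometries and energies. Gas-phase free energy (low modes after Grimme, at 298 K and 1 atm) is meant, counted from the two partners' complex, if nothing else is said. For this step the computation finds a 29.9 kcal/mol barrier; the blind guess of 23.0 kcal/mol for the barrier lies 6.9 kcal/mol under the calculated value. The path was traced from one initial conformer.

The changing bonds come next. Charges and Wiberg bond orders are from GFN2-xTB. The optimised structures show C3-Br2 of length 1.96 Å at the path's reactant end and C3-Br2 at 2.50 Å in the transition structure. The forecast of 2.50 Å for C3-Br2 is exactly the calculated value. That geometry also carries C3-Br2 with a bond order of 0.55 and N4-C3-Br2 at 159° at the saddle.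

The new bond to N4 is the remaining question. The calculation gives N4-C3 measuring 1.51 Å at the product end of the path. The computed saddle point has N4-C3 with a bond order of 0.32 at the saddle point and N4-C3 at 2.06 Å in the transition structure. The guess of 2.05 Å for N4-C3 is 0.01 Å shorter than the calculated value. The potential was trained to match ωB97M-V/def2-TZVPD.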